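`COC[C:2]#[N+:6][N-:8][C:3](c1ccccc1)=[O:4]`

A methoxymethyl group sits on C2 and a phenyl group on C3 in the reaction as drawn, `COC[C:2]#[N+:6][N-:8][C:3](c1ccccc1)=[O:4]>>COC[c:2]1[n:6][n:8][c:3](-c2ccccc2)[o:4]1`. As drawn, from left to right, this step is a ring closure of an N-acyl nitrile imine to a 1,3,4-oxadiazole. The methoxymethyl group is attached to C2 through its methylene carbon, and the phenyl ring is bonded directly to C3; neither C2 nor C3 bears a hydrogen atom. The left side is the open-chain molecule `COC[C:2]#[N+:6][N-:8][C:3](=[O:4])c1ccccc1`, whose reacting chain runs from C2 through N6 and N8 to C3 and ends at O4. In this chain, C2 is triply bonded to N6, N6 carries a formal positive charge, N8 carries a formal negative charge, and C3 and O4 form a carbonyl group. The right side is `COC[c:2]1[n:6][n:8][c:3](-c2ccccc2)[o:4]1`, a five-membered ring built from the same five atoms, with O4 lying between C2 and C3. It carries no formal charges. The new bond is C2-O4, which joins the two ends of the chain and closes the ring. No connection between atoms is lost, and the remaining changes are changes of drawn bond type. C2-N6 drops from a triple bond to a double bond. N8-C3 rises to a double bond. C3-O4 drops to a single bond. Throughout this class one molecule becomes another; energies, geometries and harmonic frequencies alike come from B3LYP-D3(BJ)/def2-SVP, gas phase; for both reaction energies the reactant side's energy is taken off the product side's: a difference between the reactant and the product, each at its lowest located minimum; free energies are for ideal gases at 298.15 K, each species at 1 atm. The correction of this step is +2.1 kcal/mol: its reaction energy is -30.7 kcal/mol in electronic energy and -28.6 kcal/mol in free energy. +1.3 kcal/mol is the entropy term by itself: with the count of molecules unchanged, translation carries over and rotation nearly so; the remaining +0.8 kcal/mol of the correction comes from zero-point energy and thermal enthalpy. For the 14,077 computed steps of whatever class in which one molecule becomes another, the largest with 26 non-hydrogen atoms, the middle one of the corrections is 0.0 kcal/mol; four in five stay between -1.7 kcal/mol and +2.8 kcal/mol; without a class to go by, the estimate is the electronic reaction energy itself, give or take 2.8 kcal/mol. The 134 steps counted for this class have their median correction at +3.7 kcal/mol, and four in five of the corrections lie between +3.3 kcal/mol and +4.4 kcal/mol; the step told here stands under that range. For a further step of the class: add 3.7 kcal/mol to its electronic reaction energy to obtain the one in free energy; margin 0.7 kcal/mol, that range's farthest reach from its median; the two margins come from how far the corrections scatter; the error of the level itself is in neither. On this step the coarser rule adds nothing: -30.7 kcal/mol against -28.6 kcal/mol computed, 2.1 kcal/mol apart, inside the coarser rule's margin of 2.8 kcal/mol. With the class known, -30.7 kcal/mol plus 3.7 kcal/mol comes to -27.0 kcal/mol, which leaves 1.6 kcal/mol to the computed -28.6 kcal/mol, outside the class's margin of 0.7 kcal/mol; the nearer estimate is the class's. On the same geometries the more reliable ωB97M-V/def2-TZVP gives this step an electronic reaction energy of -40.5 kcal/mol.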